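`C[C:5](=O)[O:9]/[CH:3]=[CH:7]\[C:1](c1ccccn1)=[O:6]`

Notes to self on this one step. Start with what hangs on the reacting atoms. C5 is the carbonyl carbon of an acetyl group: it carries a methyl group and a doubly bonded oxygen, and in the reactant its third bond goes to O9. O9 sits on C3, a vinylic CH, and C3 is double-bonded to C7, the other CH of the alkene. C7 is joined to C1. C1 is a ketone carbon: it carries O6 as its carbonyl oxygen and a pyridine ring, attached at the ring carbon next to the nitrogen. So the chain O6, C1, C7, C3, O9 links the two oxygens, with C5 hanging on one end of it. As drawn:

`C[C:5](=O)[O:9]/[CH:3]=[CH:7]\[C:1](c1ccccn1)=[O:6]>>C[C:5](=O)[O:6]/[C:1](c1ccccn1)=[CH:7]\[CH:3]=[O:9]`

Both sides hold the same atoms, so this is a rearrangement within one molecule. Read across the arrow: the acetyl group ends on O6, and C3 ends as an aldehyde carbon with O9 as its carbonyl oxygen. On the right, O9 has nothing on it but C3. C1 keeps the pyridine ring and now carries the ester oxygen. The list of bonds comes straight from the drawing. O6-C5 forms and O9-C5 breaks. C1-C7 rises to a double bond and C3-O9 rises to a double bond. O6-C1 drops to a single bond and C7-C3 drops to a single bond.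

The step drawn here, read from left to right, is a 1,5-shift of an acyl group between the two oxygens of an enol ester of a 1,3-dicarbonyl compound.

What should happen, going by the structures alone? The forecaster pictured C5 briefly bound to both oxygens in a cyclic transition state. It reasoned that the forming and breaking bonds shared that one carbon, so it expected neither to lag far behind the other and both to change together. The forecaster thought the new enol ester at C1 would gain conjugation with the pyridine ring and make up for the aldehyde being less stabilized than the ketone. That balance should give no strong push toward either end of the path, so the transition state should stand midway. The forecaster judged that nothing in the molecule was polarized enough to force a discrete tetrahedral intermediate, so the path should cross one saddle in one stage. For the height, the forecaster reasoned that C5 would have to become partly tetrahedral and that the conjugation along the chain would be interrupted; it expected a barrier to pay for both.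

Now the calculation. What follows is electronic energy at B3LYP-D3(BJ)/def2-SVP in the gas phase wherever nothing else is named, with each barrier counted from the minimum at the reactant end of the path. The charges are IAO charges and the bond orders are of Wiberg's kind, in the IAO basis.

Follow the path from the reactant end and keep an eye on C5 and the two oxygens around it. 3% into the stretch of the path in which the bonds change, the electronic energy at B3LYP-D3(BJ)/def2-SVP in the gas phase stands at 2.7 kcal/mol above the minimum at the reactant end of the path; O6-C5 is 2.34 Å long (bond order 0.06), O9-C5 is 1.42 Å long (0.89).

Next stop on the path: the same two bonds at C5, and the energy beside them. 50% into that stretch the energy stands at 12.9 kcal/mol; O6-C5 is 1.80 Å long (bond order 0.41), O9-C5 is 1.73 Å long (0.50).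

At 50% of that stretch the path is not yet at its end: the energy there lies 12.3 kcal/mol above the minimum at the product end of the path. For the whole step, the calculation gives a reaction energy in electronic energy between the minima at the two ends of the path at B3LYP-D3(BJ)/def2-SVP in the gas phase that comes to 0.6 kcal/mol.

Where does the transition state sit in all this? The transition state comes at 53% of the stretch of the path in which the bonds change. The blind forecast that the transition state would be central holds: judged by how far the bond changes have come, the transition state is central.

How high is the saddle? The climb comes out as a 13.0 kcal/mol barrier in electronic energy above the minimum at the reactant end of the path at B3LYP-D3(BJ)/def2-SVP in the gas phase. Beside it stands a 15.6 kcal/mol barrier in electronic energy above the minimum at the reactant end of the path at ωB97M-V/def2-TZVP//B3LYP-D3(BJ)/def2-SVP in the gas phase. The blind forecast of 28.0 kcal/mol for the barrier in electronic energy above the minimum at the reactant end of the path at B3LYP-D3(BJ)/def2-SVP in the gas phase lies 15.0 kcal/mol over the calculated value.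

And the two bonds at C5: do they change together or one after the other? O9-C5 reaches half of its change at 51% of the stretch of the path in which the bonds change, and O6-C5 reaches half of its change at 55% of that stretch. The blind forecast that the two bonds would change together along the path is left without a verdict here.

Last, the shape of the profile. The forecast that the path would run in one stage holds: the path has a single stage.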